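The forecaster could see the structures, the bonds that change, the level and the medium; every number of the calculation stayed hidden from it. The step as drawn runs `FC(F)(F)c1ccc([C:4]([CH:7]=[CH2:2])=[N+:1]=[N-:8])cc1>>FC(F)(F)c1ccc([C:4]2=[CH:7][CH2:2][N:8]=[N:1]2)cc1`.

As drawn, from left to right, this step is a 1,5-electrocyclisation of a vinyldiazo compound to a 3H-pyrazole.

What do the structures show? The aryl ring bears the trifluoromethyl group at its para position and is attached to C4. C4 also carries N1, which is bonded to the terminal N8, and C7, which is bonded to the terminal C2. C2-N8 is the new bond, C7-C4 rises to a double bond, and C2-C7 and C4-N1 drop to single bonds. The product holds a five-membered ring with both nitrogens in it, and its former vinyl end is now a methylene group.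

How high should the barrier be? The forecaster reasoned that a charge-separated diazo unit would be traded for a nitrogen-nitrogen double bond in a ring, and that the closure would run strongly downhill. It expected the reacting ends to be held close together in a planar arrangement, and it assumed that the entropic cost would be small. It thought the aryl group would make the open form somewhat more comfortable and raise the barrier slightly. The forecaster inferred a figure for the barrier from these points.

What should the saddle point look like? The forecaster reasoned that a strongly downhill step should bring the transition state before the midpoint of bond formation. It expected the new carbon-nitrogen bond to be still long at that point, and it guessed a length for that bond. It expected the double bonds to have partly shifted by then, and it judged the transition state central.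

What does the calculation make of the energies? Barriers are counted from the minimum at the reactant end of the path; unless something else is named they are given in free energy (low modes after Grimme, 1 M), in the gas phase, at ωB97M-V/def2-TZVP//B3LYP-D3(BJ)/def2-SVP. The two ends of the path come first. The calculation has a reaction energy in free energy (low modes after Grimme, 1 M) between the minima at the two ends of the path at ωB97M-V/def2-TZVP//B3LYP-D3(BJ)/def2-SVP in the gas phase that comes to -12.7 kcal/mol. For the route joining them, the path has a single stage. The climb along that route is a 24.9 kcal/mol barrier in free energy (low modes after Grimme, 1 M) above the minimum at the reactant end of the path at ωB97M-V/def2-TZVP//B3LYP-D3(BJ)/def2-SVP in the gas phase. The blind forecast of 17.0 kcal/mol for the barrier in free energy (low modes after Grimme, 1 M) above the minimum at the reactant end of the path at ωB97M-V/def2-TZVP//B3LYP-D3(BJ)/def2-SVP in the gas phase came out 7.9 kcal/mol too low.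

How long is the new bond? The optimised structures have C2-N8 measuring 1.47 Å at the product end of the path and C2-N8 measuring 2.19 Å at the transition state. The forecast of 2.15 Å for C2-N8 came out 0.04 Å too short, which counts as a hit.

What do the two ends of that bond carry? The bond orders are of Wiberg's kind, in the IAO basis and the charges are IAO charges, at B3LYP-D3(BJ)/def2-SVP. At the carbon end the optimised structures carry -0.31 e on C2 at the reactant end of the path and -0.33 e on C2 at the transition state. The nitrogen end carries -0.09 e on N8 at the reactant end of the path and -0.08 e on N8 at the transition state.

How far have the bonds come at the saddle point? The new bond and the developing double bond show a C2-N8 bond order of 0.44 and a C7-C4 bond order of 1.39. Beside them stand a C2-C7 bond order of 1.46 and an N1-N8 bond order of 2.13. C2-N8 has made 39% of its change in bond order. The blind forecast that the transition state would be central does not hold: the saddle point is early.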